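The forecaster could see the two drawn reactants, the drawn product, the list of bonds that change and the setting of the calculation; no energy, no length and no charge was available to it. The reaction is `CC#[C:8][O:9]C.O=[C:7]=[O:4]>>CC#[C:8][O:4][C:7](=O)[O:9]C`, and partner A is `O=[C:7]=[O:4]`, which bears O4 and C7, and partner B is `CC#[C:8][O:9]C`, which bears C8 and O9. Read off the drawings, the methoxy oxygen O9 is bonded to the alkyne carbon C8, whose triple-bond neighbour bears a methyl group. In the product the carbon C7 sits between O9 and O4, and O4 is now the atom that is bonded to C8. C7-O9 forms, O4-C8 forms, and O9-C8 breaks. The four reacting atoms close a ring of four atoms at the transition state.

The forecaster reasoned that an insertion through such a small ring would be costly, and it thought that the overlap among the changing bonds would be poor. It reasoned that the lone pair on O9 would be shared with the triple bond, so that O9 should be a weak nucleophile. The forecaster argued that the same sharing would tighten the bond from O9 to the alkyne carbon, so that this bond should be expensive to cleave. The forecaster judged the three-atom partner to be a poor electrophile with nothing at hand to help it. The barrier was therefore expected to be high. For the geometry, the forecaster pictured the approach of O9 to C7 as the more natural event, so that this contact should be the tighter one at the saddle point. The contact of O4 with C8 was expected to remain wider. The forecaster assumed that product and reactants would differ little in stability, so that the transition state should be central.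

The geometry comes before the energy. The optimised saddle point has a C7-O9 distance of 1.51 Å at the transition state; the forecast of 1.80 Å for C7-O9 was 0.29 Å too long. The second new contact appears with an O4-C8 distance of 1.65 Å, and here the forecast of 2.05 Å for O4-C8 was 0.40 Å too long. The bond that is given up shows an O9-C8 distance of 1.57 Å, set against an O9-C8 distance of 1.31 Å at the reactant end of the path.

How far each bond has come is a question of bond orders, and by bond order is meant the Wiberg bond order in the IAO basis, by charge the IAO charge, at B3LYP-D3(BJ)/def2-SVP. In these terms C7-O9 has made 63% of its change in bond order at the transition state, and O4-C8 has made 53% of its change in bond order. For the remaining bond, O9-C8 has made 44% of its change in bond order. On average the three forming and breaking bonds stand at 53% of their change in bond order. Where the saddle point lies on the path: the blind forecast that the transition state would be central holds: the transition state is central.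

The cost remains, and for it a convention is needed: what follows is electronic energy at ωB97M-V/def2-TZVP on geometries from B3LYP-D3(BJ)/def2-SVP in the gas phase wherever nothing else is named, with each barrier counted from the separated molecules. Splitting the climb into the deformation of each molecule and their mutual attraction, the 34.4 kcal/mol of electronic energy to distort partner A, the 41.0 kcal/mol of electronic energy to distort partner B and the electronic interaction energy of -5.6 kcal/mol between them add up to the barrier of 69.8 kcal/mol in electronic energy above the separated molecules at B3LYP-D3(BJ)/def2-SVP in the gas phase. On the same geometries the calculation arrives at a barrier in electronic energy above the separated molecules at ωB97M-V/def2-TZVP//B3LYP-D3(BJ)/def2-SVP in the gas phase that comes to 71.7 kcal/mol. The blind forecast of 42.0 kcal/mol for the barrier in electronic energy above the separated molecules at ωB97M-V/def2-TZVP//B3LYP-D3(BJ)/def2-SVP in the gas phase was 29.7 kcal/mol too low.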